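Let us begin with the ring of atoms in which the bonds change, and to see it we write the step on the board: `FC(F)(F)[C:2]([CH:9]=[CH2:8])=[CH2:7].c1cc(C[CH:6]=[O:4])ccn1>>FC(F)(F)[C:2]1=[CH:9][CH2:8][C@@H:6](Cc2ccncc2)[O:4][CH2:7]1`. Reading along the labels, the diene chain runs C7, C2, C9, C8, with the trifluoromethyl group on C2. The carbonyl of the aldehyde is C6 and O4, and C6 carries the methylene that leads to the pyridine ring. At the saddle point the reacting atoms form a ring of six atoms, C8, C9, C2, C7, O4 and C6, and the transition state is exo. Two bonds form, C8-C6 and C7-O4. C9-C2 rises to a double bond. C8-C9 drops to a single bond, C2-C7 drops to a single bond, and C6-O4 drops to a single bond. The step drawn here, read from left to right, is a hetero-Diels-Alder reaction of a diene with a heterodienophile.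

Now to the energy of this step. We have one set of geometries: the saddle point and the minima on both sides are optimised at B3LYP-D3(BJ)/def2-SVP, and every other level on our board is a single point on those geometries. How high does the barrier come out at each level? How far does each level stand from the geometry's own? And what does the reaction energy come to? Unless something else is named, an energy here is an electronic energy at B3LYP-D3(BJ)/def2-SVP in the gas phase and a barrier is counted from the separated molecules.

We take the shifts before the barriers themselves, going through the levels one functional after another, one basis set after another. For the opening single point, from B3LYP-D3(BJ)/def2-SVP to M06-2X/6-31G(d)//B3LYP-D3(BJ)/def2-SVP the barrier, counted from the separated molecules, rises by 2.4 kcal/mol; both barriers are in electronic energy in the gas phase. Staying with that functional and taking the other basis set, from B3LYP-D3(BJ)/def2-SVP to M06-2X/def2-TZVP//B3LYP-D3(BJ)/def2-SVP the barrier, counted from the separated molecules, rises by 5.9 kcal/mol; both barriers are in electronic energy in the gas phase. Next on the board comes another functional, and from B3LYP-D3(BJ)/def2-SVP to PBE0-D3(BJ)/def2-TZVP//B3LYP-D3(BJ)/def2-SVP the barrier, counted from the separated molecules, moves by 0.4 kcal/mol: the two values count as about the same; both barriers are in electronic energy in the gas phase. The remaining functional comes in two basis sets, and with the first of them from B3LYP-D3(BJ)/def2-SVP to ωB97X-D/def2-SVP//B3LYP-D3(BJ)/def2-SVP the barrier, counted from the separated molecules, rises by 3.3 kcal/mol; both barriers are in electronic energy in the gas phase. With the second of them, from B3LYP-D3(BJ)/def2-SVP to ωB97X-D/def2-TZVP//B3LYP-D3(BJ)/def2-SVP the barrier, counted from the separated molecules, rises by 6.4 kcal/mol; both barriers are in electronic energy in the gas phase.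

With the shifts written down, we can put the barriers themselves in a column, in the same order of levels, the geometry's own at the head. With the saddle point and the minima on both sides kept as optimised at B3LYP-D3(BJ)/def2-SVP, the barrier in electronic energy above the separated molecules in the gas phase comes to 17.1 kcal/mol at B3LYP-D3(BJ)/def2-SVP, 19.5 kcal/mol at M06-2X/6-31G(d), 23.0 kcal/mol at M06-2X/def2-TZVP, 17.5 kcal/mol at PBE0-D3(BJ)/def2-TZVP, 20.4 kcal/mol at ωB97X-D/def2-SVP and 23.5 kcal/mol at ωB97X-D/def2-TZVP.

Now the other end of the path, the product side, in the same order of levels. For the geometry's own level, the step shows a reaction energy of -31.5 kcal/mol at B3LYP-D3(BJ)/def2-SVP in the gas phase, in electronic energy, between the separate, relaxed molecules of the two sides. In the next two lines of the column we write a reaction energy of -36.9 kcal/mol at M06-2X/6-31G(d)//B3LYP-D3(BJ)/def2-SVP in the gas phase, in electronic energy, between the separate, relaxed molecules of the two sides and a reaction energy of -31.4 kcal/mol at M06-2X/def2-TZVP//B3LYP-D3(BJ)/def2-SVP in the gas phase, in electronic energy, between the separate, relaxed molecules of the two sides. Beneath those stands a reaction energy of -34.8 kcal/mol at PBE0-D3(BJ)/def2-TZVP//B3LYP-D3(BJ)/def2-SVP in the gas phase, in electronic energy, between the separate, relaxed molecules of the two sides. The column closes with a reaction energy of -37.2 kcal/mol at ωB97X-D/def2-SVP//B3LYP-D3(BJ)/def2-SVP in the gas phase, in electronic energy, between the separate, relaxed molecules of the two sides and a reaction energy of -30.7 kcal/mol at ωB97X-D/def2-TZVP//B3LYP-D3(BJ)/def2-SVP in the gas phase, in electronic energy, between the separate, relaxed molecules of the two sides.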